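`CC(=O)[N-:2]/[N+:7](C)=[N:5]/C.C[Se][CH:8]=[CH2:4]>>C[Se][C@@H:8]1[N:5](C)[N:7](C)[N:2](C(C)=O)[CH2:4]1`

`C/[N:5]=[N+:7](\C)[N-:2]C(=O)C(F)(F)F.C[Se][CH:8]=[CH2:4]>>C[Se][C@@H:8]1[N:5](C)[N:7](C)[N:2](C(=O)C(F)(F)F)[CH2:4]1`

Each of the two reactions drawn here, read from left to right, is a 1,3-dipolar cycloaddition of an azimine to an alkene.

The alkene is the same in the acetyl member and the trifluoroacetyl member: C8 carries a methylseleno group and one hydrogen, and C4, at the other end of the double bond, carries two hydrogens. The backbone of the azimine is also the same, a chain of three nitrogens: N5, N7 and N2. N5 carries a methyl group and is double-bonded to N7. N7, the middle atom, carries a second methyl group and the formal positive charge. N2, at the other end of the chain, carries the formal negative charge and an acyl group.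

The drawn changes are the same in both members. Two bonds form, N5-C8 and N2-C4. N5-N7 drops to a single bond, and C8-C4 drops to a single bond. No atom leaves either molecule.

The one group that is changed is the acyl group on N2: an acetyl group in the acetyl member and a trifluoroacetyl group in the trifluoroacetyl member, with three fluorines in place of the three hydrogens of the acetyl methyl group. Its carbonyl carbon is bonded directly to N2, the reacting atom that forms the new bond to C4.

Each product is a saturated five-membered ring of N2, N7, N5, C8 and C4, with no formal charges. Methyl groups stand on N5 and N7, the methylseleno group on C8 and the acyl group on N2, and C4 is a ring methylene.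

A gap is called only where it is larger than 1.0 kcal/mol; one set of geometries, from B3LYP-D3(BJ)/def2-SVP, serves both kinds of energy, and the harmonic frequencies come from there too; either member's barrier starts from the separated molecules; the numbers compared are barriers at B3LYP-D3(BJ)/def2-SVP in the gas phase; the free energies are for 298.15 K, each molecule taken as an ideal gas at 1 atm; the free energy, unlike the electronic energy, counts that two separate molecules give up free motion to reach one saddle point.

In electronic energy, the acetyl member has a barrier of 5.2 kcal/mol and the trifluoroacetyl member one of 3.0 kcal/mol; the gap is 2.2 kcal/mol, and the lower barrier is the trifluoroacetyl member's.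

For the acetyl member the barrier in free energy is 20.7 kcal/mol, for the trifluoroacetyl member it is 18.4 kcal/mol; the gap is 2.3 kcal/mol, and the lower barrier is the trifluoroacetyl member's.

The change from electronic energy to free energy moves the acetyl member's barrier by +15.5 kcal/mol and the trifluoroacetyl member's by +15.4 kcal/mol: the gap (the trifluoroacetyl member's barrier less the acetyl member's) goes from -2.2 kcal/mol to -2.3 kcal/mol and so moves by 0.1 kcal/mol.

With 192 pairs of 165 reactions of this class counted, the median size of a barrier's move is 15.6 kcal/mol, that of a gap's move 0.5 kcal/mol; 0.9 kcal/mol or less is the move of eight gaps in ten; of the 120 pairs whose gap is called in electronic energy, the order in free energy is the same in 101, the reverse in none and too close to call in 19; the count takes in this pair too.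

Should a further pair of this class come up, take the gap in electronic energy as the estimate of the gap in free energy, usually to within 0.9 kcal/mol; the barriers themselves move at least twice as far: 15.6 kcal/mol in the median against 0.5 kcal/mol; these numbers leave aside how near the harmonic treatment comes to the truth.

The gap of this pair moves by 0.1 kcal/mol, which lies within the 0.9 kcal/mol that covers eight cases of ten; the trifluoroacetyl member has the lower barrier in electronic energy and in free energy alike: the order holds.

How often such an estimate holds was counted on some computed cases of the class; for further cases it may hold less often.

B3LYP-D3(BJ)/def2-SVP puts the electronic barriers too low: on the same geometries ωB97M-V/def2-TZVP gives 12.6 kcal/mol for the acetyl member and 11.4 kcal/mol for the trifluoroacetyl member.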